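`[CH2:5]=[N+:3]=[N-:7].C1COC([C:2]#[N:9])O1`

Five atoms make up the ring in which the bonds change: C5, N3, N7, N9 and C2. Take nothing about that ring on trust; begin with what is drawn. The reaction as drawn is `[CH2:5]=[N+:3]=[N-:7].C1COC([C:2]#[N:9])O1>>C1COC([C:2]2=[N:9][N:7]=[N:3][CH2:5]2)O1`.

As drawn, from left to right, this step is a 1,3-dipolar cycloaddition of a diazo compound to a nitrile.

On the left, C5 is the methylene end of the diazo compound, N3 is its central nitrogen with the formal plus charge, and N7 is the terminal nitrogen with the formal minus charge. In the other partner, C2 and N9 make up the cyano group, which stands on a ring carbon between two oxygens. That ring of five atoms is drawn alike on both sides. On the right stand two new bonds that neither partner has: C5-C2 and N7-N9. C5-N3 drops to a single bond. C2-N9 is drawn triple on the left and double on the right. N3-N7 is drawn double on both sides.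

Those are lines in a drawing; distances and energies have to come from the calculation. Unless something else is named, an energy here is an electronic energy at B3LYP-D3(BJ)/def2-SVP in the gas phase, and a barrier is counted from the complex of the two partners. Charges are IAO charges and bond orders are Wiberg bond orders in the IAO basis.

Take C5-C2 and N7-N9, the two bonds that the drawing adds: how long are they at the opening point of the stretch, and how high is the energy there? At 3% of the stretch of the path in which the bonds change the electronic energy at B3LYP-D3(BJ)/def2-SVP in the gas phase is 8.1 kcal/mol above the complex of the two partners, with C5-C2 at 2.53 Å (bond order 0.08), N7-N9 at 2.68 Å (0.04).

Now the saddle point itself. Where does the transition state lie? The transition state lies at 36% of the stretch of the path in which the bonds change. And does that place on the stretch say how far the two forming bonds have come in bond order? The two forming bonds have made 33% of their change in bond order at the transition state, on average: by that measure (under 40% early, over 60% late) it is early; where it lies on the way, in per cent of the stretch, is another measure.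

How high is the saddle point? The climb to it is a 16.9 kcal/mol barrier in electronic energy above the complex of the two partners at B3LYP-D3(BJ)/def2-SVP in the gas phase. And at a second level of theory? The same climb comes out as a 19.3 kcal/mol barrier in electronic energy above the complex of the two partners at ωB97M-V/def2-TZVP//B3LYP-D3(BJ)/def2-SVP in the gas phase.

Along the path the bonds change in one stage.

Return to the same two pairs of atoms on the far side of the saddle point: how long are C5-C2 and N7-N9 there, and where does the energy stand? At 97% of the stretch of the path in which the bonds change the electronic energy at B3LYP-D3(BJ)/def2-SVP in the gas phase is 5.9 kcal/mol below the complex of the two partners, with C5-C2 at 1.51 Å (bond order 0.98), N7-N9 at 1.59 Å (0.91).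

At 97% of that stretch the path is not yet at its end: the energy there lies 4.5 kcal/mol above the minimum at the product end of the path. The calculation gives a reaction energy of -10.4 kcal/mol in electronic energy between the minima at the two ends of the path at B3LYP-D3(BJ)/def2-SVP in the gas phase.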